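I start with the bonds in `C1O[C@H](CC1)C1S[C@H]2N(C(=O)C[CH:2]2)C=1C(O)=O.[CH:8](=[CH2:1])C(OC)=O>>S1C(=C(C(O)=O)N2[C@H]1[C@@H:2](CC2=O)[CH2:1][CH:8]C(=O)OC)[C@H]1CCCO1`. One bond has to form: C2-C1. None has to break as drawn. C1-C8 becomes a single bond. Now the atoms around them. The substrate holds two fused five-membered rings, and one of them carries the amide carbonyl. C2 is the radical carbon in that ring. Its neighbours are a methylene carbon and the ring carbon that bears sulfur and nitrogen. C1 is the methylene end of the methyl acrylate. C8 bears the ester group. In the product, C8 is the radical carbon. What happens here is an attack of a carbon radical on an alkene that bears an acceptor group.

Two questions come next. How far apart are C2 and C1 at the saddle? And how much has C1-C8 stretched there? I take the forming bond now. The transition state has C2-C1 of length 2.27 Å at the saddle. Beside it I put C2-C1 at 1.55 Å at the product end of the path. Next is the alkene bond. I line up C1-C8 at 1.32 Å at the start of the path, then C1-C8 at 1.36 Å in the transition structure, then C1-C8 at 1.48 Å in the path's last minimum.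

That leaves the energies. How large is the barrier, and where does the step finish? For the energies: the measure is gas-phase free energy (low modes treated after Grimme, at 298 K and 1 atm), from the complex of the two partners. The neural network potential OrbMol v2 supplied the energies and coordinates. The calculation puts this addition at a barrier that comes to 12.4 kcal/mol. For the whole step I write down a reaction energy that comes to -15.4 kcal/mol from the first minimum to the last. A single arrangement and conformer of the partners was followed, and a lower one is not ruled out. The potential was built to copy ωB97M-V with def2-TZVPD.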